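`CC(c1ccc(cc1)/C=[C:1](/[C:2]([NH:4][c:3]1cc2OCCOc2cc1)=[O:5])[C@H:7](C)CC)(C)C`

Start with the neighbours of the amide bond. On the acyl side, the carbonyl carbon C2 holds the oxygen O5 and the alkene carbon C1, and C1 bears a branched butyl group through C7 and a double bond out to a carbon carrying a para tert-butylphenyl ring. On the nitrogen side, N4 holds H4 and the aryl carbon C3, part of a benzodioxane ring. The drawing stands for both ends of the step, with every bond kept: `CC(c1ccc(cc1)/C=[C:1](/[C:2]([NH:4][c:3]1cc2OCCOc2cc1)=[O:5])[C@H:7](C)CC)(C)C`. What happens here is a turn about the carbon-nitrogen bond of an N-aryl amide. The moving part is C2-N4, with the carbonyl group on one end and the nitrogen with its aryl ring on the other. The coordinates and energies were produced by a neural network potential named OrbMol v2.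

The forecaster saw the structures, the kind of step and a remark on the starting form, and no number. It read the start as the less common arrangement of a secondary amide, with H4 beside O5 and the aryl group pointing toward the crowded alkene carbon C1, which carried a branched butyl group through C7, and it judged that form to suffer real strain, with the ring forced to twist and perhaps the acyl plane too. The end looked like the usual arrangement, with the aryl ring beside O5, able to lie almost flat with an ortho hydrogen touching O5, and with H4 small enough to sit comfortably near C1 and C7, so it took the step to run clearly downhill. For the barrier it reasoned that the partial double bond of C2-N4 had to break, and that this bond was weaker than in a simple amide, as the nitrogen lone pair also leaked into the aryl ring even though that oxygen-bearing ring was electron rich. The twisted alkene, it thought, gave C2 little competing donation. It judged the barrier from the end form first, then took off the downhill step to reach the climb from the strained start. At the saddle it pictured the nitrogen going pyramidal and losing its overlap with the carbonyl, which would stretch the axis.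

H4 and C3 trade places: H4 is on the side of O5 in the first minimum, C3 in the second minimum. In the first minimum the torsion O5-C2-N4-H4 is about 5°, at the saddle point 70°, in the second minimum about 175°, and the torsion O5-C2-N4-C3 goes from about -165° through -58° in the transition structure to about 0°. At the transition state H4 and C3 straddle the carbonyl plane and lean toward O5. C2-N4 goes from 1.37 Å in the first minimum to 1.45 Å at the transition state and to 1.37 Å in the second minimum. The guess of 1.44 Å for the axis at the transition state turned out 0.01 Å too short. The total of the bond angles around N4 reads about 335° at the saddle, against 359° in the first minimum and 360° in the second minimum.

The group joined through C1-C2 turns as well: at the transition state the departure from flat about C1-C2 comes to about 10°; it is about 45° in the first minimum and about 50° in the second minimum. C2-C1 is 1.50 Å in the first minimum, 1.49 Å at the saddle and 1.51 Å in the second minimum. Keep an eye on the aryl ring too, where a turn about N4-C3 comes with the motion.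

The measure is gas-phase electronic energy, from the starting minimum, where nothing else is named. The turn takes a climb of 11.6 kcal/mol in electronic energy to the saddle point and a free energy barrier of 12.0 kcal/mol at 298 K and one atmosphere (Grimme's treatment of low modes). The path began from one initial conformer. The ledger also carries 13.5 kcal/mol in electronic energy for the reverse step. The step ends 1.9 kcal/mol below its start in electronic energy, and the free energy of the step at 298 K comes to -1.5 kcal/mol. OrbMol v2 was trained to match ωB97M-V/def2-TZVPD. The guess of 12.5 kcal/mol for the barrier in electronic energy lay 0.9 kcal/mol too high, and the guess for the end minus the start in electronic energy, -4.5 kcal/mol, was 2.6 kcal/mol too low. Only one of the two ways over the top was followed.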